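Question: for the ring-forming step `C/[N+:2]([CH2-:4])=[CH:9]\C#N.C/[CH:8]=[CH:5]/[N+](=O)[O-]>>C[N:2]1[CH2:4][C@H:5]([N+](=O)[O-])[C@@H:8](C)[C@H:9]1C#N`, how high is the barrier, how long are the two forming bonds at the transition state, and where on the path does that transition state lie?

The forecaster could see the drawn structures, the list of bonds that change, the level and the medium; it could see no energy, no length and no bond order. Partner A is `[CH2-:4]/[N+:2](C)=[CH:9]/C#N`, which bears N2, C4 and C9, and partner B is `C/[CH:8]=[CH:5]/[N+](=O)[O-]`, which bears C5 and C8. As drawn, C4 is a methylene end with a formal negative charge, N2 carries the formal positive charge and a methyl group, and C9 bears the cyano group. In the other molecule C5 bears the nitro group and C8 a methyl group. The new bonds are C9-C8 and C4-C5, and the product is a five-membered ring that holds one nitrogen atom.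

The forecaster reasoned that the nitro group would make C8 the electrophilic carbon of the alkene, because negative charge arising on C5 could spread onto the nitro oxygens. It therefore expected the contact at C8 to be the shorter of the two at the saddle point, and it expected the contact at C5 to stay the longer one. The forecaster thought that the cyano group would stabilise the ylide and so add something to the cost of engaging it. It also argued that a high-lying filled orbital on the ylide should meet a low-lying empty orbital on the nitroalkene, so that the gap would be small and the barrier should be low but positive. From the same pairing it expected a transition state that comes early, with both forming bonds still long.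

Now the geometry of the exo saddle point. The optimised structure has C9-C8 at 2.28 Å at the transition state. For this bond, the forecast of 2.15 Å for C9-C8 is 0.13 Å shorter than the calculated value and counts as a hit. The other contact appears as C4-C5 at 2.55 Å. The forecast of 2.55 Å for C4-C5 is exactly the calculated value and counts as a hit. At the far end of the path stand C9-C8 at 1.58 Å at the product end of the path and C4-C5 at 1.56 Å.

Next, the place of the saddle point on the path. A word on definitions: the charges are IAO charges and the bond orders are of Wiberg's kind, in the IAO basis, at B3LYP-D3(BJ)/def2-SVP. In bond-order terms, C9-C8 has covered 31% of the way to its product bond order at the transition state, and C4-C5 has covered 19% of the way to its product bond order. Across the pair, on average the two forming bonds stand at 25% of their change in bond order. On the position, the blind forecast that the transition state would be early holds: the transition state is early.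

The frontier orbitals come next: the gap from the HOMO of partner B to the LUMO of partner A at B3LYP-D3(BJ)/def2-SVP, 6.5 eV, is larger than the gap from the HOMO of partner A to the LUMO of partner B at B3LYP-D3(BJ)/def2-SVP, 2.8 eV. Between the two molecules, partner A has given up 0.21 e of charge at the transition state.

Last, the energies, under this convention: what follows is electronic energy at M06-2X/def2-TZVP on geometries from B3LYP-D3(BJ)/def2-SVP in the gas phase wherever nothing else is named, with each barrier counted from the separated molecules. The saddle-point energy splits into the cost of deforming each molecule and what the deformed molecules get back from each other. On the cost side, the electronic distortion energy of partner A at B3LYP-D3(BJ)/def2-SVP in the gas phase, 6.5 kcal/mol, and that of partner B, 7.3 kcal/mol, are about the same. Against this stands an electronic interaction energy of -22.0 kcal/mol between the two distorted partners at the transition state at B3LYP-D3(BJ)/def2-SVP in the gas phase. The reaction as a whole has a reaction energy of -60.2 kcal/mol in electronic energy between the separate, relaxed molecules of the two sides at M06-2X/def2-TZVP//B3LYP-D3(BJ)/def2-SVP in the gas phase. Across the functionals and basis sets, keeping the structures of the saddle point and of the minima on both sides as B3LYP-D3(BJ)/def2-SVP gave them, the barrier in electronic energy above the separated molecules in the gas phase is -8.1 kcal/mol at B3LYP-D3(BJ)/def2-SVP, -4.6 kcal/mol at B3LYP-D3(BJ)/def2-TZVP, -9.2 kcal/mol at PBE0-D3(BJ)/def2-SVP, -4.7 kcal/mol at ωB97M-V/def2-TZVP and -4.8 kcal/mol at M06-2X/def2-TZVP. As to the height, the blind forecast of 7.0 kcal/mol for the barrier in electronic energy above the separated molecules at M06-2X/def2-TZVP//B3LYP-D3(BJ)/def2-SVP in the gas phase lies 11.8 kcal/mol over the calculated value.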